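`[RhH2+:7]<-1<-2(<-[P:4](CC[P:5]1(C(C)C)C(C)C)(C(C)C)C(C)C)(<-[CH2:2]=[CH:8]2[C@]1(c2n3[n:6]cnc(c3cc2)N)[C@H](O)[C@@H]([C@@H](CO)O1)O)<-[OH:1]C`

Bonds form and break around one hydrogen, named H7, in the step `[RhH2+:7]<-1<-2(<-[P:4](CC[P:5]1(C(C)C)C(C)C)(C(C)C)C(C)C)(<-[CH2:2]=[CH:8]2[C@]1(c2n3[n:6]cnc(c3cc2)N)[C@H](O)[C@@H]([C@@H](CO)O1)O)<-[OH:1]C>>[RhH+:7]<-1([C@@H:8]([CH3:2])[C@]2(c3ccc4c(nc[n:6]n34)N)[C@H](O)[C@H](O)[C@H](O2)CO)(<-[P:4](C(C)C)(CC[P:5]1(C(C)C)C(C)C)C(C)C)<-[OH:1]C`. C2-H7 forms, and Rh7-H7 and Rh7-C2 pass into an agostic contact. The step is a hydride shift from a cationic rhodium dihydride to the end carbon of a bound alkene. Its partner C8 keeps its hold on Rh7 and emerges as the carbon of a metal alkyl, with a new methyl group at C2. Behind both energies and geometries stands a neural network potential named OrbMol v2. The metal centre is the place to read first. In the starting complex Rh7 holds bis(diisopropylphosphino)ethane and methanol. P4 and P5 close a five-membered ring with Rh7, and beside them lie H7, a second hydride and the side-on alkene C2-C8. C8 is bonded to a carbon of a five-membered sugar ring with oxygen in the ring, hydroxyl groups and a hydroxymethyl arm, and that same carbon bears a fused bicyclic base with an amino group and the ring nitrogen N6. The system is a cation with one charge, treated without a counterion. One arrangement of the ligands was computed.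

The drawing leaves several matters open. Must the alkene turn on the metal before H7 can reach C2? How does the methanol hydrogen H1 sit toward N6 of the base? What becomes of the link between H7 and the metal at the end? At the start the alkene is already lined up with the bond from Rh7 to H7. The distance H1···N6 stays at 1.8 Å throughout. At the end H7 and C2 are held by Rh7 in an agostic contact that is not drawn.

The metal contacts of the moving atoms come first. Rh7-H7 is 1.58 Å at the outset, 1.61 Å at the top and 1.82 Å at the finish, and Rh7-C2 passes from 2.25 Å at the outset to 2.23 Å at the top and to 2.31 Å at the finish. The new bond has its own reading. C2-H7 is 1.19 Å at the finish. The carbon skeleton of the former alkene follows. At the outset C8-C2 is 1.38 Å, at the top 1.42 Å, at the finish 1.49 Å, and at the top Rh7-C8 is 2.18 Å, at the finish 2.09 Å. The phosphorus atoms respond as well. Rh7-P4 measures 2.36 Å at the top, against 2.40 Å at the outset and 2.26 Å at the finish, while Rh7-P5 is 2.26 Å at the outset, 2.30 Å at the top and 2.35 Å at the finish.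

The energies come last. OrbMol v2 was fitted to ωB97M-V/def2-TZVPD; a small network trained at this level on like steps corrected the electronic energies. The saddle-point length of C2-H7 is left out, as the method fixes it less well. The measure is gas-phase electronic energy, from the starting form. The path crosses a saddle point 2.7 kcal/mol above the start. The path began from a single starting conformer. The end lies 2.7 kcal/mol below the start. In one direction, forward or back, the barrier lies near the method's error. Zero-point energy is missing from the electronic energies, and a hydrogen moves in this step.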